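Take the reaction as drawn, `[H]/N=[CH:4]\[C:8](N)(/C=N/[H])[CH:9]=[O:2]>>[H]/N=[CH:4]\[O:2]/[CH:9]=[C:8](N)\C=N\[H]`: the bond to make is C4-O2, and the bond to break is C8-C4. Its class: steps of two public data sets, computed anew, in which bonds between the same elements form, break and change their order in the same pattern.

The starting molecule is open-chain and neutral, and it is built around C8, a carbon with four single bonds and no hydrogen. C8 bears four groups: an amino group, the formyl group made up of C9 and O2, and two iminomethyl groups. C4 is the carbon of one of these iminomethyl groups. It carries one hydrogen and a double bond to a nitrogen, and that nitrogen carries one hydrogen of its own. The second iminomethyl group has the same make-up but has no labelled atom, and it stays on C8 through the step, as does the amino group. C9 carries one hydrogen and its double bond to O2, and a single bond joins it to C8.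

The reacting atoms are therefore C4, C8, C9 and O2, and at the saddle point they form a ring of four atoms. C8-C4 breaks and C4-O2 forms. In the same step, C9-O2 drops to a single bond and C8-C9 rises to a double bond.

The product is again open-chain and neutral. What is new in it is the C4-O2 bond and the C8-C9 double bond. O2 now links C4 and C9, and C4 bears oxygen in place of C8, with its hydrogen and its double bond to nitrogen kept. C8 now bears the amino group and the second iminomethyl group.

Barriers from the minimum at the reactant end of the path, in electronic energy, in the gas phase, on geometries optimised at B3LYP-D3(BJ)/def2-SVP.

59.8 kcal/mol at M06-2X/def2-TZVP, 60.5 kcal/mol at ωB97M-V/def2-TZVP: this step's barrier moves by +0.7 kcal/mol between the two.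

That move has a median of -0.4 kcal/mol in its class (241 steps computed alike) and runs from -1.3 kcal/mol to +0.7 kcal/mol in eight of ten: this step lies at the upper edge of that span.

Between M06-2X/def2-TZVP and ωB97M-V/def2-TZVP the class's median move is small, -0.4 kcal/mol: on a next step of this class computed alike it is the allowance that counts: 1.1 kcal/mol around the barrier at M06-2X/def2-TZVP with the median added, as in eight of ten or more of these steps.

This step's own sum, 59.4 kcal/mol, misses its barrier at ωB97M-V/def2-TZVP by 1.1 kcal/mol: within the allowance; taken as it is, the barrier at M06-2X/def2-TZVP misses that at ωB97M-V/def2-TZVP by 0.7 kcal/mol; this step is one of the 241 steps counted.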